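What stays the same in both reactions? The core: a five-membered ring of one carbon and four nitrogens, with a methyl group on the carbon and a benzene ring on one of the nitrogens. Here is the 2-furyl member, drawn with its labels: `C[c:1]1[n:6][n:2][n:3](-c2cccc(-c3ccco3)c2)[n:5]1>>C[C:1]#[N+:5][N-:3]c1cccc(-c2ccco2)c1.[N:6]#[N:2]`. Follow the labels and you can read off what happens. Two bonds break, C1-N6 and N3-N2. N2 and N6 depart as a molecule of dinitrogen. C1, N5 and N3 remain as an open chain, drawn with a triple bond between C1 and N5, a positive charge on N5 and a negative charge on N3. The propanoyl member, `CCC(=O)c1cccc(-n2nnc(C)n2)c1`, loses dinitrogen in the same way, and its corresponding atoms go by the same labels in what follows.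

What has been changed? One group on the benzene ring: 2-furyl in one reaction, propanoyl in the other. Where does it sit? Meta to the bond that joins the benzene ring to N3. It stands on no reacting atom and on no neighbour of one, out on the benzene ring.

That leaves you two open questions. Does a group out there touch the barrier at all? And does it touch the bonds that break?

A word on the energies: unless something else is named, an energy here is an electronic energy at ωB97M-V/def2-TZVP on geometries from B3LYP-D3(BJ)/def2-SVP in the gas phase, and a barrier is counted from the minimum at the reactant end of the path. What does the swap of groups do to the barrier? Going from the propanoyl member to the 2-furyl member raises the barrier in electronic energy above the minimum at the reactant end of the path at ωB97M-V/def2-TZVP//B3LYP-D3(BJ)/def2-SVP in the gas phase by 1.3 kcal/mol, from 45.6 kcal/mol to 46.9 kcal/mol.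

Now look at each member's transition state. The bond orders are of Wiberg's kind, in the IAO basis, at B3LYP-D3(BJ)/def2-SVP. N3-N2 starts at the atom that carries the benzene ring, so take that bond, then C1-N6 on the other side of the ring. How long is each in the two members, and what share of its change in bond order has each made? The two members are about the same in the C1-N6 distance, the N3-N2 distance, the share of its change in bond order that C1-N6 has made and the share of its change in bond order that N3-N2 has made, all at the transition state. And where on the path does this point lie? The transition state is late in both members.

Where does each step end? The reaction energy in electronic energy between the minima at the two ends of the path at ωB97M-V/def2-TZVP//B3LYP-D3(BJ)/def2-SVP in the gas phase for the 2-furyl member, 20.5 kcal/mol, is higher than that for the propanoyl member, 18.4 kcal/mol.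

How far does the gap between the barriers hang on the method? To see that, read the barriers again from the method that built the geometries. Here you find a barrier for the propanoyl member of 38.2 kcal/mol in electronic energy above the minimum at the reactant end of the path at B3LYP-D3(BJ)/def2-SVP in the gas phase. Beside it stands a barrier for the 2-furyl member of 39.4 kcal/mol in electronic energy above the minimum at the reactant end of the path at B3LYP-D3(BJ)/def2-SVP in the gas phase.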